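`N=[C:5]=[N:3][CH:2]=[CH2:1]`

The ring in which the bonds change has four atoms at the saddle point: C1, C2, N3 and C5. Here is the step as drawn: `N=[C:5]=[N:3][CH:2]=[CH2:1]>>[H]/N=[C:5]1\[N:3]2[CH2:1][CH:2]12`. Sorted by what happens to the bonds, this step stands with steps that start from one molecule, from a public data set, recomputed at one level, in which likewise a carbon-carbon bond forms, a carbon-nitrogen bond forms, a carbon-carbon double bond becomes a single bond and a carbon-nitrogen double bond becomes a single bond. Of a structure only the changing bonds, and which of them have an atom in common, decide on membership; 9 non-hydrogen atoms is the largest member's size. The starting molecule is a vinyl carbodiimide, an open chain. C1 is the methylene end of the vinyl group, and C2 is its inner carbon, with one hydrogen. C2 is bonded to N3, and N3 is double-bonded to C5, the central carbon of the carbodiimide unit. C5 has a second double bond, to an unlabelled terminal nitrogen that carries one hydrogen. N3 and C5 carry no hydrogen. Two bonds form: C2-C5 joins the inner vinyl carbon to the central carbon, and C1-N3 joins the methylene end to the nitrogen. C1-C2 drops to a single bond, and N3-C5 drops to a single bond. The product is bicyclic: two three-membered rings, one of C1, C2 and N3 and the other of C2, C5 and N3, share an edge. N3 now bears three carbons, and C5 is a ring carbon with an exocyclic imine. Both barriers count from the minimum at the reactant end of the path, at B3LYP-D3(BJ)/def2-SVP in the gas phase, with geometries and harmonic frequencies of that level; in this class one molecule passes through the saddle point. The zero-point energy is the vibrational energy left at absolute zero; the saddle point's share less the starting point's is added to the electronic barrier. With zero-point energy the barrier of this step reads 72.1 kcal/mol, in electronic energy 72.9 kcal/mol: they differ by the correction, -0.8 kcal/mol. 77 steps counted for the class: a median correction of -1.9 kcal/mol, four in five between -2.8 kcal/mol and -0.5 kcal/mol; this step's correction lies inside that range. The rule to carry over: electronic barrier less 1.9 kcal/mol gives the barrier with zero-point energy, within 1.4 kcal/mol for at least four in five counted steps. The rule's answer for this step is 71.0 kcal/mol, the calculated barrier 72.1 kcal/mol; they part by 1.1 kcal/mol: inside the margin.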